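`COC(=O)CC[C@@:2]1([O:6]C)[N:3]=[N:5]1`

Look at the carbon labelled C2. It sits in a three-membered ring with N3 and N5, and those two nitrogens are joined by a double bond. C2 also carries the methoxy oxygen O6 and a chain of two methylene groups that ends in a methyl ester. Here is the step as drawn: `COC(=O)CC[C@@:2]1([O:6]C)[N:3]=[N:5]1>>COC(=O)CC[C:2][O:6]C.[N:3]#[N:5]`. What has to happen? C2-N3 breaks and C2-N5 breaks. On the right you find C2 with two neighbours, O6 and the chain, and N3 and N5 stand apart as a triple-bonded pair. As drawn, from left to right, this step is a loss of dinitrogen from a diazirine to a carbene.

How high is the barrier? And what do you mean by "the barrier", when one saddle point can be quoted as several numbers? Which kind of energy do you name, and which level? Let us fix a convention and then walk away from it one move at a time. Unless something else is named, an energy here is an electronic energy at ωB97M-V/def2-TZVP on geometries from B3LYP-D3(BJ)/def2-SVP in the gas phase, and a barrier is counted from the reactant at its lowest located minimum. On that footing, the calculation gives a barrier in electronic energy above the reactant at its lowest located minimum at ωB97M-V/def2-TZVP//B3LYP-D3(BJ)/def2-SVP in the gas phase that comes to 28.6 kcal/mol.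

Now keep the saddle point and change the kind of energy. Start with the zero-point energy, and you have a barrier in electronic energy with zero-point energy above the reactant at its lowest located minimum at ωB97M-V/def2-TZVP//B3LYP-D3(BJ)/def2-SVP in the gas phase that comes to 26.6 kcal/mol. What about enthalpy? Here you get a barrier in enthalpy above the reactant at its lowest located minimum at ωB97M-V/def2-TZVP//B3LYP-D3(BJ)/def2-SVP in the gas phase that comes to 26.8 kcal/mol. Free energy is next, and the harmonic treatment brings a barrier in free energy (harmonic, 1 atm) above the reactant at its lowest located minimum at ωB97M-V/def2-TZVP//B3LYP-D3(BJ)/def2-SVP in the gas phase that comes to 26.3 kcal/mol. Handle the low modes differently and you arrive at a barrier in free energy (low modes after Grimme, 1 atm) above the reactant at its lowest located minimum at ωB97M-V/def2-TZVP//B3LYP-D3(BJ)/def2-SVP in the gas phase that comes to 26.4 kcal/mol.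

One choice remains. The standard state is the fixed pressure or concentration at which every species is taken to stand when its free energy is quoted. Move to the molar standard state and the harmonic treatment has a barrier in free energy (harmonic, 1 M) above the reactant at its lowest located minimum at ωB97M-V/def2-TZVP//B3LYP-D3(BJ)/def2-SVP in the gas phase that comes to 26.3 kcal/mol. The low-mode version there has a barrier in free energy (low modes after Grimme, 1 M) above the reactant at its lowest located minimum at ωB97M-V/def2-TZVP//B3LYP-D3(BJ)/def2-SVP in the gas phase that comes to 26.4 kcal/mol.

Now hold the geometries and change the level. The barrier in electronic energy above the reactant at its lowest located minimum in the gas phase, always with the saddle point and the minima on both sides as optimised at B3LYP-D3(BJ)/def2-SVP, comes to 26.7 kcal/mol at B3LYP-D3(BJ)/def2-SVP, 24.5 kcal/mol at B3LYP/6-31G(d), 23.0 kcal/mol at B3LYP-D3(BJ)/def2-TZVP, 28.4 kcal/mol at PBE0-D3(BJ)/def2-TZVP and 28.6 kcal/mol at ωB97M-V/def2-TZVP. Where does each stand against the geometry's own level? Take them in turn. Going from B3LYP-D3(BJ)/def2-SVP to B3LYP/6-31G(d)//B3LYP-D3(BJ)/def2-SVP, in electronic energy in the gas phase, lowers the barrier, counted from the reactant at its lowest located minimum, by 2.2 kcal/mol. Next, going from B3LYP-D3(BJ)/def2-SVP to B3LYP-D3(BJ)/def2-TZVP//B3LYP-D3(BJ)/def2-SVP, in electronic energy in the gas phase, lowers the barrier, counted from the reactant at its lowest located minimum, by 3.7 kcal/mol. And going from B3LYP-D3(BJ)/def2-SVP to PBE0-D3(BJ)/def2-TZVP//B3LYP-D3(BJ)/def2-SVP, in electronic energy in the gas phase, raises the barrier, counted from the reactant at its lowest located minimum, by 1.7 kcal/mol.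

Where does the step lead? To the carbene and dinitrogen. The path shows a -5.1 kcal/mol reaction energy in electronic energy between the minima at the two ends of the path at B3LYP-D3(BJ)/def2-SVP in the gas phase. The step has a -10.4 kcal/mol reaction energy in electronic energy between the minima at the two ends of the path at ωB97M-V/def2-TZVP//B3LYP-D3(BJ)/def2-SVP in the gas phase.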